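`COC(OC)[C@H:3]1[CH:8]=[N:2][CH2:5]1`

One bond has to be broken, C3-C5, and no new link between atoms has to be made. The rest is a reshuffling of bond orders: C3-C8 rises to a double bond, N2-C5 rises to a double bond, and C8-N2 drops to a single bond. Drawn with its labels, the reaction is `COC(OC)[C@H:3]1[CH:8]=[N:2][CH2:5]1>>COC(OC)/[CH:3]=[CH:8]/[N:2]=[CH2:5]`.

The starting material, `COC(OC)[C@H]1C=NC1`, is a four-membered ring of three carbons and one nitrogen, with one double bond in it. With labels it reads `COC(OC)[C@H:3]1[CH:8]=[N:2][CH2:5]1`. Going round the ring, C3 is joined to C8, C8 is joined to N2, N2 is joined to C5, and C5 is joined back to C3. C3 is the one ring atom with a group on it. It carries a hydrogen and a dimethoxymethyl group, a single carbon with two methoxy groups on it, and it is the stereocentre of the molecule. C8 carries one hydrogen, C5 carries two, and N2 carries none.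

The product, `C=N/C=C/C(OC)OC`, is an open chain with no ring left, labelled `COC(OC)/[CH:3]=[CH:8]/[N:2]=[CH2:5]`. The dimethoxymethyl group stays on C3, which keeps its hydrogen and has stopped being a stereocentre. C8 keeps its hydrogen too. C5 ends up as the methylene end of the chain, on N2. As drawn, the dimethoxymethyl group and N2 stand on opposite sides of the carbon-carbon double bond. The two methoxy groups sit outside the list of bonds that change.

34 reactions that we have computed ourselves make up a card of this reaction's class: each, as drawn, a four-electron ring opening of a 1-azetine, each with a path that joins its two ends; all of them are computed here along the path that forms the new stereogenic double bond in the (E) form, and start from a 2-phenyl-1-azetine with a group at position 4 or a 1-azetine with a group at position 3. A barrier counts from the minimum at the reactant end of the path; all energies are electronic, at ωB97M-V/def2-TZVP//B3LYP-D3(BJ)/def2-SVP in the gas phase. On the card the middle eight tenths of the barriers run from 27.8 kcal/mol to 36.4 kcal/mol, around a median of 33.6 kcal/mol. As an estimate for a member left out, the median of the others has a mean absolute error of 2.9 kcal/mol; for 41% of the members it lies within two kcal/mol. Left out in its turn, this reaction is given 33.4 kcal/mol. The calculation gives a barrier of 35.9 kcal/mol. This barrier lies inside the span in which eight of ten of the card's barriers lie. The estimate came out 2.5 kcal/mol too low, a miss about as large as the card's mean error of 2.9 kcal/mol. At the saddle point, for C3-C5 the card's middle eight tenths run from 2.08 Å to 2.12 Å, the card's estimate is 2.10 Å, the calculated length 2.11 Å. Judged by how far the bond changes have come, the transition state is central.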